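Every bond survives this step, and each molecule ends as the same drawing it began as; only the arrangement of its rings about a single axis alters. OrbMol v2 (a neural network potential) gave energies and coordinates. Compound P, `N#C[S:3][c:6]1n2nc(Cc3ccc(Cl)cc3)sc2[n:8][c:1]1-[c:2]1[c:4](Cl)cc(Cl)c[cH:7]1`, has a dichlorophenyl ring attached through C2 to C1 of a fused system of imidazole and thiadiazole, and that system carries a chlorobenzyl group at its far end. Compound Q, `NS(=O)(=O)c1ccc(NC(=O)C[S:11][c:14]2nn[n:9][n:17]2-[c:13]2[cH:10]ccc(Cl)[c:16]2[Cl:15])c(Cl)c1`, has a dichlorophenyl ring attached through C13 to N17 of a tetrazole, and the sulfur on C14 leads along a chain to an amide and a chlorinated benzenesulfonamide ring. The step, each time, is the passage of two joined aromatic rings through one plane. In both drawings the axis joins a benzene ring to an azole ring, and each end of the axis has its own pair of neighbouring atoms. Next to the axis of compound P, C4 bears a chlorine, C7 bears a hydrogen, C6 bears a sulfur substituent and N8 is bare. Around N17-C13 of compound Q, C16 bears a chlorine, C10 bears a hydrogen, C14 bears a sulfur substituent and N9 is bare. That pattern is alike in both molecules. The differences at the moving part are these: the axis of compound P runs from carbon to carbon, whereas that of compound Q runs from nitrogen to carbon; S3 ends in a nitrile group, whereas S11 leads into a chain; and the chlorine on C16 has a second chlorine beside it, whereas the chlorine on C4 has a ring hydrogen on the next carbon. At the saddle point C6 of compound P faces C7 and N8 faces C4. In the flat form of compound Q C14 lines up with C10, and N9 with C16. Each molecule has one located transition state here, and more may exist. Each saddle point belongs to the passage just described. The potential mimics ωB97M-V/def2-TZVPD. All the figures below come from that single treatment of both molecules. Gas-phase electronic energy is meant, counted from the first minimum. The path crosses a saddle point 6.6 kcal/mol above the start for compound P. One starting conformer of each molecule was followed. In the form it leaves the twist about C1-C2 of compound P is about 60°, at the saddle point 0°, in the form it reaches about 65°. Where C6 of compound P passes C7, the nearest approach is S3···H7 at 2.47 Å. The end of compound P lies at 0.8 kcal/mol against the start, which counts as level. The other path meets a barrier of 12.0 kcal/mol for compound Q. The twist of one ring against the other of compound Q moves from about 75° through 1° at the saddle point to about 80°. At the transition state, where C14 of compound Q meets C10, S11···H10 is down to 2.26 Å. On the edge where N9 of compound Q faces C16, the closest contact at the transition state is N9···Cl15 at 2.81 Å. The end of compound Q lies at 0.5 kcal/mol against the start, which counts as level. The barrier of compound Q is 5.4 kcal/mol higher than that of compound P. Compound P keeps its chlorobenzyl group and compound Q its sulfonamide ring throughout. The molecules differ in more than the groups beside the axis.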